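Start with what hangs on the atoms that react. The reaction as drawn is `c1cncc(/[N:9]=[CH:4]/[C:1]2=[C:6]([CH3:7])CCC2)c1>>c1cncc([NH:9]/[CH:4]=[C:1]2/CCC[C:6]2=[CH2:7])c1`. On the left, in `[CH3:7][C:6]1=[C:1](/[CH:4]=[N:9]/c2cccnc2)CCC1`, N9 carries the pyridine ring and is double-bonded to C4, the imine carbon with its single hydrogen. C4 is joined to C1, a member of the carbon ring. C1 is double-bonded to C6, its neighbour in that ring. C6 carries the methyl carbon C7, and H7 is one of the three hydrogens on C7. The chain to read is C7, C6, C1, C4, N9. On the right, in `[CH2:7]=[C:6]1CCC/[C:1]1=[CH:4]/[NH:9]c1cccnc1`, the former H7 sits on N9 and C7 is a methylene end on C6. In the drawn structures H7-N9 forms and H7-C7 breaks. C7-C6 rises to a double bond and C1-C4 rises to a double bond, while C6-C1 drops to a single bond and C4-N9 drops to a single bond.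

The step drawn here, read from left to right, is a [1,5] sigmatropic shift of hydrogen from a methyl group, cis to the imine carbon and facing the lone pair of nitrogen, to the nitrogen of a 1-azadiene, giving a dienamine.

From these structures the forecaster reasoned that a hydrogen shift of this kind would run in a single stage with no intermediate. It reasoned that H7-C7 would lengthen while H7-N9 shortened, with neither change coming ahead of the other. The forecaster expected the cost to lie in stretching the methyl carbon-hydrogen bond, and it reasoned that nitrogen would ease that cost as the hydrogen's acceptor. The forecaster thought that swapping the imine and the ring double bond for the new pair of double bonds would leave the energy about even or slightly uphill. The forecaster concluded that the transition state should be central, with the hydrogen roughly midway.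

Unless something else is named, an energy here is an electronic energy at B3LYP-D3(BJ)/def2-SVP in the gas phase and a barrier is counted from the minimum at the reactant end of the path. By bond order is meant the Wiberg bond order in the IAO basis.

How many stages does the path have? The blind forecast that the path would run in one stage holds: the path has a single stage.

The bonds to watch on the climb are H7-N9 and H7-C7. Once 26% of the stretch of the path in which the bonds change lies behind, the electronic energy at B3LYP-D3(BJ)/def2-SVP in the gas phase has come to 20.0 kcal/mol above the minimum at the reactant end of the path; H7-N9 measures 1.57 Å (bond order 0.19), H7-C7 measures 1.19 Å (0.72).

Where does the transition state lie? 40% of the stretch of the path in which the bonds change lies before the transition state. The top of the climb gives a barrier of 30.9 kcal/mol above the minimum at the reactant end of the path, in electronic energy at ωB97M-V/def2-TZVP//B3LYP-D3(BJ)/def2-SVP in the gas phase. The path's own profile shows a barrier of 26.9 kcal/mol above the minimum at the reactant end of the path, in electronic energy at B3LYP-D3(BJ)/def2-SVP in the gas phase. The blind forecast of 40.0 kcal/mol for the barrier in electronic energy above the minimum at the reactant end of the path at B3LYP-D3(BJ)/def2-SVP in the gas phase came out 13.1 kcal/mol too high.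

For the place of the saddle point, the blind forecast that the transition state would be central holds: at the transition state the two forming and breaking bonds stand, on average, at 51% of their change in bond order; under 40% counts as early and over 60% as late, so it is central; the per cent of the stretch measures something else, the place on the way. As to the sequence, the blind forecast that the two bonds would change together along the path is left without a verdict here.

The same two bonds, H7-N9 and H7-C7, come up once more. Once 49% of the stretch of the path in which the bonds change lies behind, the electronic energy at B3LYP-D3(BJ)/def2-SVP in the gas phase has come to 24.1 kcal/mol above the minimum at the reactant end of the path; H7-N9 measures 1.18 Å (bond order 0.61), H7-C7 measures 1.55 Å (0.27). The point at 49% of that stretch is not the path's end: its energy stands 20.7 kcal/mol above the minimum at the product end of the path. The calculation gives a reaction energy of 3.4 kcal/mol between the minima at the two ends of the path, in electronic energy at B3LYP-D3(BJ)/def2-SVP in the gas phase.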